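`C[N:4]([C:2](C(F)F)=[O:9])[Si:8](C)(C)C>>C/[N:4]=[C:2](\C(F)F)[O:9][Si:8](C)(C)C`

`CCC[C:2](=[O:9])[N:4](C)[Si:8](C)(C)C>>CCC/[C:2]([O:9][Si:8](C)(C)C)=[N:4]\C`

Read from left to right, both reactions drawn here are of one class: each is a 1,3-shift of a silyl group from nitrogen to oxygen.

Same in both: the skeleton around the reacting atoms. Each reactant is an amide with its carbonyl carbon C2 double-bonded to O9 and single-bonded to N4, and N4 carries a methyl group plus a trimethylsilyl group, attached through Si8. Each reaction happens within one molecule, and nothing drawn on either side has a ring. The silicon is the atom that shifts: Si8-O9 forms and Si8-N4 breaks. N4-C2 rises to a double bond and C2-O9 drops to a single bond.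

Now the one change, the group on C2. The difluoromethyl member has a carbon there bearing two fluorines and one hydrogen; the propyl member has an unbranched chain of three carbons. In both members the group sits directly on C2, the atom between N4 and O9, which puts it next to the two atoms that exchange the silyl group. Its own bond to C2 is drawn single on both sides. The products keep that group on C2 and the methyl group on N4, with the trimethylsilyl group now on O9.

A gap is called only where it is larger than 1.0 kcal/mol; for either member a barrier is the height above the reactant at its lowest located minimum; the numbers compared are electronic energies in the gas phase; each structure is the one optimised at B3LYP-D3(BJ)/def2-SVP, whatever the level of its energy.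

At B3LYP-D3(BJ)/def2-SVP one finds a barrier of 20.5 kcal/mol for the difluoromethyl member and of 17.8 kcal/mol for the propyl member: the two lie 2.7 kcal/mol apart, and the propyl member has the lower barrier.

At ωB97M-V/def2-TZVP, the difluoromethyl member has a barrier of 18.6 kcal/mol and the propyl member one of 15.5 kcal/mol: the propyl member has the lower barrier, by 3.1 kcal/mol.

The difluoromethyl member's barrier moves by -1.9 kcal/mol from B3LYP-D3(BJ)/def2-SVP to ωB97M-V/def2-TZVP, the propyl member's by -2.3 kcal/mol; the gap, the propyl member's barrier less the difluoromethyl member's, goes from -2.7 kcal/mol to -3.1 kcal/mol: a move of 0.4 kcal/mol.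

With 244 pairs of 171 reactions of this class counted, 2.1 kcal/mol is the median size of a barrier's move and 0.4 kcal/mol that of a gap's; eight of ten gaps move by 0.8 kcal/mol or less; where the gap is called at B3LYP-D3(BJ)/def2-SVP, in 162 pairs, the order holds at ωB97M-V/def2-TZVP in 134, turns in none and is too close to call in 28; the count takes in this pair too.

If a further pair of this class is in question, the gap at B3LYP-D3(BJ)/def2-SVP stands for the gap at ωB97M-V/def2-TZVP, give or take 0.8 kcal/mol in eight cases of ten; the barriers themselves move at least twice as far: 2.1 kcal/mol in the median against 0.4 kcal/mol; the 0.8 kcal/mol comes from the spread of the gaps' moves and says nothing of the error of either level.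

This pair's own move of the gap, 0.4 kcal/mol, lies within the 0.8 kcal/mol that covers eight cases of ten; the propyl member has the lower barrier at B3LYP-D3(BJ)/def2-SVP and at ωB97M-V/def2-TZVP alike: the order holds.

How often such an estimate holds was counted on some computed cases of the class; for further cases it may hold less often.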